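`O=[C:3]1[C@H:7]2[C@@H](c3ccco3)C[C@H:2]([CH:1]=[CH:8]2)[O:5]1`

Reading the drawing, C3 carries a carbonyl oxygen, O5 links C3 to C2, and a furan ring stands on the carbon bonded to C7: `O=[C:3]1[C@H:7]2[C@@H](c3ccco3)C[C@H:2]([CH:1]=[CH:8]2)[O:5]1>>O=[C:3]=[O:5].c1coc([C@H]2C[CH:2]=[CH:1][CH:8]=[CH:7]2)c1`. As drawn, from left to right, this step is a retro-Diels-Alder loss of carbon dioxide from the bicyclic adduct of a 2-pyrone and an alkene. The starting lactone is a bicycle whose two ring-junction carbons, C7 and C2, each carry one hydrogen. Three bridges of two atoms join these carbons: C3 with O5, C8 with C1 as an alkene, and the furan-bearing carbon with a methylene that is bonded to C2. Two bonds break, C7-C3 and C2-O5. C3, O5 and the carbonyl oxygen leave as carbon dioxide, in which O5-C3 rises to a double bond. The remaining six ring carbons make up a cyclohexadiene. In this ring, C7-C8 rises to a double bond, C1-C2 rises to a double bond, and C8-C1 drops to a single bond. Barriers are heights above the reactant at its lowest located minimum; every structure stays as optimised in the gas phase; a solvent model changes the energy alone; all barriers rest on electronic energies from B3LYP-D3(BJ)/def2-SVP. For this step a barrier of 29.7 kcal/mol in a conductor-like polarizable continuum model of acetonitrile stands beside one of 30.2 kcal/mol in the SMD (solvation model based on density) continuum model of acetonitrile; the shift with the change of model is +0.5 kcal/mol. With 400 steps of this class counted, eight of ten shifts lie from +0.1 kcal/mol to +0.4 kcal/mol, around a median of +0.3 kcal/mol; this step is one of the counted; it lies above that span. Should a further step of the class come up, to get the barrier in the SMD model of acetonitrile, add 0.3 kcal/mol to the one in the conductor-like model of acetonitrile, the margin being 0.2 kcal/mol, the farthest that the span runs from its median; that margin is on the change of model alone; at 0.2 kcal/mol the margin is over half of the median's 0.3 kcal/mol: the rule says which way the barrier shifts rather than how far. Taking this step as the case, 29.7 kcal/mol plus 0.3 kcal/mol is 30.0 kcal/mol, while the SMD model of acetonitrile gives 30.2 kcal/mol, so that 0.2 kcal/mol lies between the two, inside the margin; without the 0.3 kcal/mol of the rule the gap is 0.5 kcal/mol; a step past the span's end nearer the median may still be inside the margin, which goes by the longer side.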